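Two bonds have to be made in `CC[C:3]#[N+:2][S-:4].C[C:6](C)=[CH:7]CC#N>>CC[C:3]1=[N:2][S:4][C:6](C)(C)[C@H:7]1CC#N`: C3-C7 and S4-C6. The step drawn here, read from left to right, is a 1,3-dipolar cycloaddition of a nitrile sulfide to an alkene. The nitrile sulfide `CC[C:3]#[N+:2][S-:4]` has the reacting chain C3, N2, S4: C3 carries an ethyl group and is triple-bonded to N2, N2 bears a formal positive charge, and S4, bonded to N2, bears a formal negative charge. The alkene `C[C:6](C)=[CH:7]CC#N` is an open-chain nitrile whose double bond joins C6 and C7. C6 carries two methyl groups, and C7 carries one hydrogen and a cyanomethyl group. The product `CC[C:3]1=[N:2][S:4][C:6](C)(C)[C@H:7]1CC#N` is a neutral molecule built on a five-membered ring of three carbons, one nitrogen and one sulfur. The ring runs C3, N2, S4, C6, C7 and back to C3. No bond is lost outright. C7-C6 drops to a single bond. The triple bond C3-N2 is a double bond in the product, and N2 and S4 carry no formal charge there. C6 is now bonded to four atoms: S4, C7 and the two methyl carbons. C7, with four different groups, is a stereocentre, drawn with one configuration. The two levels differ in how the energy is computed, not in the structures: the geometries are those of B3LYP-D3(BJ)/def2-SVP; electronic energies in the gas phase are used throughout; reaction energies are differences between the separate, relaxed molecules of the two sides. At M06-2X/def2-TZVP this step's reaction energy is -43.6 kcal/mol; at ωB97M-V/def2-TZVP it is -49.3 kcal/mol, a shift of -5.7 kcal/mol. Among the 792 steps counted for this class, the same change of level shifts the reaction energy by -6.0 kcal/mol in the median, by -6.6 kcal/mol to -5.3 kcal/mol in eight of ten; among those counted, this step lies inside that span. With a further step of this class in hand, the estimate of the reaction energy at ωB97M-V/def2-TZVP is the value at M06-2X/def2-TZVP less 6.0 kcal/mol, allowing 0.7 kcal/mol, as far as that span reaches from the median; what the margin covers is the shift's spread among the counted steps, not the error of either level. On this step: -43.6 kcal/mol less 6.0 kcal/mol gives -49.6 kcal/mol, where ωB97M-V/def2-TZVP gives -49.3 kcal/mol; the difference, 0.3 kcal/mol, is inside the margin.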